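Start with what sits on the reacting atoms. One partner is `Cl[C:7]#[N+:9][O-:6]`: a chain of three atoms, C7, N9 and O6, with a chlorine on C7, a formal positive charge on N9 and a formal negative charge on O6. The other is `O=C1CC[CH:2]=[C:4]1Br`, a five-membered carbon ring that holds a ketone and a double bond between C2 and C4. C4 carries the bromine and is attached directly to the carbonyl carbon. C2 carries a hydrogen and is attached to a methylene group of the ring. The two ends of the alkene are therefore dressed quite differently.

The product is `O=C1CC[C@H:2]2[C:7](Cl)=[N:9][O:6][C@@:4]12Br`. Two bonds form: C7-C2 is a new bond, and O6-C4 is a new bond. The bond C7-N9, drawn triple in the starting material, is drawn double in the product. The bond C2-C4 drops to a single bond. A second five-membered ring has been fused onto the carbocycle, and the bromine now stands on the ring-fusion carbon C4, next to the new oxygen. The whole change reads `Cl[C:7]#[N+:9][O-:6].O=C1CC[CH:2]=[C:4]1Br>>O=C1CC[C@H:2]2[C:7](Cl)=[N:9][O:6][C@@:4]12Br`.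

Three things are open. How high is the climb? Where on the path does its top lie? Do the carbon-carbon bond and the carbon-oxygen bond close together or one after the other?

Two conventions are needed for what comes next: bond orders are Wiberg bond orders in the IAO basis and charges are IAO charges. Also, energies are given in electronic energy at B3LYP-D3(BJ)/def2-SVP in the gas phase, unless something else is named, and a barrier is counted from the complex of the two partners.

Begin at the reactant end of the path, and look at the gaps between C7 and C2 and between O6 and C4. In the calculation, 3% into the stretch of the path in which the bonds change, the electronic energy at B3LYP-D3(BJ)/def2-SVP in the gas phase stands at 9.8 kcal/mol above the complex of the two partners; C7-C2 is 2.48 Å long (bond order 0.08), O6-C4 is 2.72 Å long (0.04).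

Now for the top of the climb. On this path the calculation finds a barrier of 13.2 kcal/mol in electronic energy above the complex of the two partners at B3LYP-D3(BJ)/def2-SVP in the gas phase. A single-point energy on the same geometries gives a barrier of 17.7 kcal/mol in electronic energy above the complex of the two partners at ωB97M-V/def2-TZVP//B3LYP-D3(BJ)/def2-SVP in the gas phase. As for its place, the transition state lies at 24% of the stretch of the path in which the bonds change.

The next thing to look at is the same pair of distances at the product end, where the new ring is drawn closed and the bromine-bearing carbon has taken on its oxygen. In the computed path, 97% into the stretch of the path in which the bonds change, the electronic energy at B3LYP-D3(BJ)/def2-SVP in the gas phase stands at 31.0 kcal/mol below the complex of the two partners; C7-C2 is 1.52 Å long (bond order 0.97), O6-C4 is 1.61 Å long (0.82).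

That leaves the question of sequence for the two ring-closing bonds, the one at the hydrogen-bearing carbon and the one at the bromine-bearing carbon. Judged by the computed bond orders, along the path C7-C2 changes before O6-C4.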